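In `Br/[CH:6]=[CH:8]/[CH:9]=[CH2:1].c1coc(C[CH:7]=[O:4])c1>>Br[C@H:6]1[CH:8]=[CH:9][CH2:1][C@@H:7](Cc2ccco2)[O:4]1` I have to make two bonds, C1-C7 and C6-O4. C7-O4 drops to a single bond. C1-C9 drops to a single bond. C8-C6 drops to a single bond. C9-C8 rises to a double bond.

The step drawn here, read from left to right, is a hetero-Diels-Alder reaction of a diene with a heterodienophile.

I check the product. C7 is joined to C1 and O4 to C6, so a ring of six atoms closes. Bromine stays on C6. The furan ring stays attached to C7 through its methylene. That settles the connectivity.

Now the saddle point. Its reacting atoms form a ring of six atoms, and its shape is endo. I take the saddle point and the minima on both sides as optimised at B3LYP-D3(BJ)/def2-SVP. Every other level is a single point on those structures. Two questions are open. How high is the barrier at each level? How far does each value lie from the value at the geometry's own level?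

Before any energy, I fix the convention: the level is B3LYP-D3(BJ)/def2-SVP in the gas phase, the energies are given in electronic energy and a barrier is counted from the separated molecules, unless something else is named. I begin at the geometry's own level, where the calculation gives a barrier of 16.8 kcal/mol in electronic energy above the separated molecules at B3LYP-D3(BJ)/def2-SVP in the gas phase. I change the level and keep the structures, and that yields a barrier of 22.9 kcal/mol in electronic energy above the separated molecules at M06-2X/def2-TZVP//B3LYP-D3(BJ)/def2-SVP in the gas phase. I change it again and have a barrier of 17.8 kcal/mol in electronic energy above the separated molecules at PBE0-D3(BJ)/def2-TZVP//B3LYP-D3(BJ)/def2-SVP in the gas phase. A final single point brings a barrier of 23.5 kcal/mol in electronic energy above the separated molecules at ωB97X-D/def2-TZVP//B3LYP-D3(BJ)/def2-SVP in the gas phase.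

Now the product side. Where does it lie at each level? I start from a reaction energy of -33.4 kcal/mol in electronic energy between the separate, relaxed molecules of the two sides at B3LYP-D3(BJ)/def2-SVP in the gas phase. The first single point has a reaction energy of -33.0 kcal/mol in electronic energy between the separate, relaxed molecules of the two sides at M06-2X/def2-TZVP//B3LYP-D3(BJ)/def2-SVP in the gas phase. The second has a reaction energy of -36.0 kcal/mol in electronic energy between the separate, relaxed molecules of the two sides at PBE0-D3(BJ)/def2-TZVP//B3LYP-D3(BJ)/def2-SVP in the gas phase. The third has a reaction energy of -31.4 kcal/mol in electronic energy between the separate, relaxed molecules of the two sides at ωB97X-D/def2-TZVP//B3LYP-D3(BJ)/def2-SVP in the gas phase.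

Back to the barrier. I set each single point against the geometry's own level, in the same order. I start with the first: with B3LYP-D3(BJ)/def2-SVP as the reference, M06-2X/def2-TZVP//B3LYP-D3(BJ)/def2-SVP gives a barrier, counted from the separated molecules, that is 6.1 kcal/mol higher, in electronic energy in the gas phase. I go on to the second: with B3LYP-D3(BJ)/def2-SVP as the reference, PBE0-D3(BJ)/def2-TZVP//B3LYP-D3(BJ)/def2-SVP moves the barrier, counted from the separated molecules, by no more than 1.0 kcal/mol, in electronic energy in the gas phase: the two values count as about the same. I finish with the third: with B3LYP-D3(BJ)/def2-SVP as the reference, ωB97X-D/def2-TZVP//B3LYP-D3(BJ)/def2-SVP gives a barrier, counted from the separated molecules, that is 6.7 kcal/mol higher, in electronic energy in the gas phase.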